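As drawn in `[CH:7]#[N+:8][CH2-:5].C[C:2]#[C:4]c1cccnc1>>C[C:2]1=[C:4](c2cccnc2)[CH2:5][N:8]=[CH:7]1`, a methyl group sits on C2 and a pyridine ring on C4, attached through the ring carbon meta to the ring nitrogen. The step drawn here, read from left to right, is a 1,3-dipolar cycloaddition of a nitrile ylide to an alkyne. The ylide `[CH:7]#[N+:8][CH2-:5]` has three heavy atoms in a chain. At one end stands C7, which carries one hydrogen and a triple bond to N8, and N8 bears a formal positive charge. At the other end stands C5, a methylene carbon with a formal negative charge. The alkyne `C[C:2]#[C:4]c1cccnc1` holds its triple bond between C2 and C4. Two bonds form: C7-C2 joins one end of the ylide to the methyl-bearing alkyne carbon, and C5-C4 joins the other end to the pyridine-bearing carbon. In the product `C[C:2]1=[C:4](c2cccnc2)[CH2:5][N:8]=[CH:7]1` these atoms make up a five-membered ring, in which C2-C4 is a double bond and N8 is double-bonded to C7, with C5 as a methylene carbon between C4 and N8. The product carries no formal charge. Every structure stays as optimised in the gas phase; a solvent model changes the energy alone; a barrier is counted from the separated molecules; every barrier here is an electronic energy at B3LYP-D3(BJ)/def2-SVP. For this step the calculation gives a barrier of 7.7 kcal/mol in the gas phase and of 8.8 kcal/mol in a conductor-like polarizable continuum model of toluene: a change of +1.1 kcal/mol. In the class as counted, 305 steps, the barrier shifts by a median of +1.0 kcal/mol, in eight of ten steps by +0.6 kcal/mol to +1.4 kcal/mol; this step is one of the counted; it lies within that span. With a further step of the class in view, the class's rule gives that step's barrier in the conductor-like model of toluene as the one in the gas phase plus 1.0 kcal/mol, plus or minus 0.4 kcal/mol, the span's greatest distance from the median; the margin is on the shift alone, not on how true the continuum model is. With this step's own numbers the rule reads 7.7 kcal/mol plus 1.0 kcal/mol, or 8.7 kcal/mol, while the conductor-like model of toluene gives 8.8 kcal/mol, a distance of 0.1 kcal/mol, inside the margin; had nothing been added, 1.1 kcal/mol would lie between the two.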